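`C1O[C@H]1[C@H:5]([OH:2])[CH3:4]`

The ring of atoms in which the bonds change holds four atoms at the saddle point, C4, C5, O2 and H2, and the reaction as drawn is `C1O[C@H]1[C@H:5]([OH:2])[CH3:4]>>[CH4:4].C1O[C@H]1[CH:5]=[O:2]`. In this step, as in every member of its class, a carbon-hydrogen bond forms, a carbon-carbon bond breaks, a hydrogen-oxygen bond breaks and a carbon-oxygen single bond becomes a double bond; the members are steps that start from one molecule, all from two public data sets and recomputed here. For the class it counts which bonds change and which of them share an atom, nothing else in the molecule; no member has more than 10 non-hydrogen atoms.

The starting molecule, `[CH3:4][C@@H:5]([OH:2])[C@H]1CO1`, is a secondary alcohol that carries an epoxide. C5 is the alcohol carbon: it bears O2, the methyl carbon C4, one hydrogen and a carbon of the three-membered ring, which is made of one oxygen and two carbons. O2 is bonded to C5 and to H2 and to nothing else. C4 bears three hydrogens, and C5 is its only bonded carbon. C5 and the ring carbon attached to it are both drawn as stereocentres. A chain of bonds runs from H2 to O2 to C5 to C4, and its two ends are the atoms of the new bond. In the step, the O2-H2 bond breaks and the C4-H2 bond forms. The C4-C5 bond breaks as well, and C5-O2 rises to a double bond. Two molecules come out of the one. C4 now bears four hydrogens and is the carbon of methane, `C`. C5 now carries O2 as the oxygen of an aldehyde group on the epoxide, `O=C[C@H]1CO1`, and is no longer a stereocentre.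

B3LYP-D3(BJ)/def2-SVP for energies, geometries and harmonic frequencies alike, an ideal gas at 298.15 K and 1 atm; in this class one molecule passes through the saddle point, and barriers count from the minimum at the reactant end of the path. A Gibbs free energy of activation adds to the electronic barrier the changes in zero-point energy, thermal enthalpy and, times minus the temperature, entropy. This step's barrier goes from 88.9 kcal/mol in electronic energy to 82.7 kcal/mol in free energy: by -6.2 kcal/mol. A lone molecule gives up neither its translation nor much of its rotation on the way up, so the entropy term stays small: -0.6 kcal/mol. The class is counted over 191 steps: their median correction is -5.2 kcal/mol, and four in five of them fall between -6.4 kcal/mol and -3.9 kcal/mol; the step told here lies inside that range. With only the electronic barrier of a further step in hand: take off 5.2 kcal/mol, keep 1.3 kcal/mol as margin; at least four of five counted steps lay inside. Applied here the rule yields 83.7 kcal/mol, the calculation 82.7 kcal/mol; that leaves 1.0 kcal/mol, which is inside the margin.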